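`N#Cc1cccc(/[C:4]([CH:7]=[CH2:6])=[CH:11]/[CH:2]=[CH:5]\[CH3:10])c1>>N#Cc1cccc([C:4](=[CH:7]/[CH3:6])/[CH:11]=[CH:2]\[CH:5]=[CH2:10])c1`

`CCOC(=O)/[C:4]([CH:7]=[CH2:6])=[CH:11]/[CH:2]=[CH:5]\[CH3:10]>>CCOC(=O)[C:4](=[CH:7]/[CH3:6])/[CH:11]=[CH:2]\[CH:5]=[CH2:10]`

One class holds both reactions shown: taken from left to right as drawn, either one is a [1,7]-sigmatropic hydrogen shift.

The one change between the two structures is the group on C4: a 3-cyanophenyl group in the 3-cyanophenyl member, an ethoxycarbonyl group in the ethoxycarbonyl member. On the left-hand side of each reaction stands an open chain of seven carbons, running C6, C7, C4, C11, C2, C5, C10. Its double bonds are C7-C6, C11-C4 and C5-C2, C6 is a methylene end, and C10 is a methyl end that carries H10. On the right-hand side the C6-H10 bond is new and the C10-H10 bond is gone, which makes C6 the methyl end and C10 the methylene end. C7-C6, C11-C4 and C5-C2 each drop to a single bond. C4-C7, C2-C11 and C10-C5 each rise to a double bond. The changed group sits on C4 on both sides, and C4 is itself an atom whose bonds change, two bonds from C6 and four bonds from C10. In the 3-cyanophenyl member a ring carbon is bound to C4, and the cyano group stands at the meta position of that ring. In the ethoxycarbonyl member the carbonyl carbon is bound to C4, and the ethyl group stands beyond the ester oxygen. No bond within either group changes between the two sides.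

For both members the reaction energy is taken between the reactant and the product, each at its lowest located minimum, right-hand side less left-hand side; which member has the lower, that is the more negative, reaction energy is said only for differences above 1.0 kcal/mol; at neither level is a structure relaxed again: reactants and products stand as optimised at B3LYP-D3(BJ)/def2-SVP; only the level changes; the reaction energies stay electronic and in the gas phase.

At B3LYP-D3(BJ)/def2-SVP the reaction energy of the 3-cyanophenyl member is 1.4 kcal/mol and that of the ethoxycarbonyl member 0.6 kcal/mol, 0.8 kcal/mol from each other: no lower member is named.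

The 3-cyanophenyl member's reaction energy at ωB97M-V/def2-TZVP amounts to 0.8 kcal/mol, the ethoxycarbonyl member's to -2.1 kcal/mol; the ethoxycarbonyl member's reaction energy is the lower of the two, by 2.9 kcal/mol.

Run the ethoxycarbonyl member's reaction forwards and the 3-cyanophenyl member's backwards, on paper: the energy of that exchange is the ethoxycarbonyl member's reaction energy less the 3-cyanophenyl member's.

As the level changes, the 3-cyanophenyl member's reaction energy shifts by -0.6 kcal/mol, the ethoxycarbonyl member's by -2.7 kcal/mol; with its sign, the difference is -0.8 kcal/mol before and -2.9 kcal/mol after the change, 2.1 kcal/mol apart.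

From 66 reactions of this class 164 pairs were formed and counted: the median shift of a reaction energy is 0.7 kcal/mol in size, the median change of a difference 1.2 kcal/mol; eight in ten differences change by 2.3 kcal/mol or less; a lower member is named at B3LYP-D3(BJ)/def2-SVP in 96 pairs; at ωB97M-V/def2-TZVP that member stays lower in 80, gives way in none, and the call is too close in 16; this pair is one of the pairs counted for the class.

Given a further pair from this class, carry the difference at B3LYP-D3(BJ)/def2-SVP over unchanged; eight times out of ten the difference at ωB97M-V/def2-TZVP lies within 2.3 kcal/mol of that; of the 96 ranked pairs the ranking survives in 80; for a single reaction energy the median shift, 0.7 kcal/mol, is not above the 1.2 kcal/mol by which a difference changes; the counts compare one setting with the other and give no verdict on either level.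

Held against that rule, this pair's difference changes by 2.1 kcal/mol, within the rule's 2.3 kcal/mol; no ranking can be given at B3LYP-D3(BJ)/def2-SVP; at ωB97M-V/def2-TZVP the ethoxycarbonyl member is the lower.

How often such an estimate holds was counted on some computed cases of the class; for further cases it may hold less often.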